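`C1CC1[C:2]([CH:3]=[CH2:8])=[CH2:7].FC(F)[CH:6]=[O:4]`

The ring in which the bonds change holds six atoms at the saddle point, C7, C2, C3, C8, C6 and O4, and it belongs to the step `C1CC1[C:2]([CH:3]=[CH2:8])=[CH2:7].FC(F)[CH:6]=[O:4]>>FC(F)[C@H:6]1[CH2:8][CH:3]=[C:2](C2CC2)[CH2:7][O:4]1`. The step drawn here, read from left to right, is a hetero-Diels-Alder reaction of a diene with a heterodienophile. In the drawn structures the diene `[CH2:8]=[CH:3][C:2](=[CH2:7])C1CC1` carries a cyclopropyl group on C2, and the heterodienophile `[O:4]=[CH:6]C(F)F` carries a difluoromethyl group on C6. Two bonds form: C8-C6 joins a methylene end of the diene to the carbonyl carbon, and C7-O4 joins the other methylene end to the oxygen. C6-O4, C8-C3 and C2-C7 each drop to a single bond, and C3-C2 rises to a double bond. The product is `FC(F)[C@H:6]1[CH2:8][CH:3]=[C:2](C2CC2)[CH2:7][O:4]1`, with the cyclopropyl group on C2 of the new ring.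

The saddle point, exo with difluoromethyl as the reference group, and the minima on both sides were optimised at B3LYP-D3(BJ)/def2-SVP; every other level named below is a single point on those structures. How high is the barrier, what is the reaction energy, and by how much does each number differ from level to level? What follows is electronic energy at B3LYP-D3(BJ)/def2-SVP in the gas phase, with each barrier counted from the separated molecules, wherever nothing else is named. The step faces a 12.9 kcal/mol barrier above the separated molecules, in electronic energy at B3LYP-D3(BJ)/def2-SVP in the gas phase. For its two ends the calculation has a reaction energy of -35.5 kcal/mol between the separate, relaxed molecules of the two sides, in electronic energy at B3LYP-D3(BJ)/def2-SVP in the gas phase.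

The first single point keeps the functional of the optimisation and changes the basis set. This calculation yields an 18.1 kcal/mol barrier above the separated molecules, in electronic energy at B3LYP-D3(BJ)/def2-TZVP//B3LYP-D3(BJ)/def2-SVP in the gas phase. Its two ends stand at a reaction energy of -27.8 kcal/mol between the separate, relaxed molecules of the two sides, in electronic energy at B3LYP-D3(BJ)/def2-TZVP//B3LYP-D3(BJ)/def2-SVP in the gas phase. From B3LYP-D3(BJ)/def2-SVP to B3LYP-D3(BJ)/def2-TZVP//B3LYP-D3(BJ)/def2-SVP the barrier, counted from the separated molecules, rises by 5.2 kcal/mol; both barriers are in electronic energy in the gas phase.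

The next three single points use another functional, at the outset with the basis set of the optimisation, then with two other basis sets. The opening member of this series gives a 17.3 kcal/mol barrier above the separated molecules, in electronic energy at ωB97X-D/def2-SVP//B3LYP-D3(BJ)/def2-SVP in the gas phase. Beside it stands a reaction energy of -40.9 kcal/mol between the separate, relaxed molecules of the two sides, in electronic energy at ωB97X-D/def2-SVP//B3LYP-D3(BJ)/def2-SVP in the gas phase. From B3LYP-D3(BJ)/def2-SVP to ωB97X-D/def2-SVP//B3LYP-D3(BJ)/def2-SVP the barrier, counted from the separated molecules, rises by 4.4 kcal/mol; both barriers are in electronic energy in the gas phase. The second member gives a 21.9 kcal/mol barrier above the separated molecules, in electronic energy at ωB97X-D/def2-TZVP//B3LYP-D3(BJ)/def2-SVP in the gas phase. Its ends stand at a reaction energy of -33.9 kcal/mol between the separate, relaxed molecules of the two sides, in electronic energy at ωB97X-D/def2-TZVP//B3LYP-D3(BJ)/def2-SVP in the gas phase. From B3LYP-D3(BJ)/def2-SVP to ωB97X-D/def2-TZVP//B3LYP-D3(BJ)/def2-SVP the barrier, counted from the separated molecules, rises by 9.0 kcal/mol; both barriers are in electronic energy in the gas phase. The third member gives a 20.4 kcal/mol barrier above the separated molecules, in electronic energy at ωB97X-D/6-311+G(d,p)//B3LYP-D3(BJ)/def2-SVP in the gas phase. Its ends stand at a reaction energy of -34.8 kcal/mol between the separate, relaxed molecules of the two sides, in electronic energy at ωB97X-D/6-311+G(d,p)//B3LYP-D3(BJ)/def2-SVP in the gas phase. From B3LYP-D3(BJ)/def2-SVP to ωB97X-D/6-311+G(d,p)//B3LYP-D3(BJ)/def2-SVP the barrier, counted from the separated molecules, rises by 7.5 kcal/mol; both barriers are in electronic energy in the gas phase.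

A third functional closes the series, with the basis set of the first single point. The saddle point now lies at a 19.8 kcal/mol barrier above the separated molecules, in electronic energy at M06-2X/def2-TZVP//B3LYP-D3(BJ)/def2-SVP in the gas phase. The two ends of the step stand at a reaction energy of -36.0 kcal/mol between the separate, relaxed molecules of the two sides, in electronic energy at M06-2X/def2-TZVP//B3LYP-D3(BJ)/def2-SVP in the gas phase. From B3LYP-D3(BJ)/def2-SVP to M06-2X/def2-TZVP//B3LYP-D3(BJ)/def2-SVP the barrier, counted from the separated molecules, rises by 6.9 kcal/mol; both barriers are in electronic energy in the gas phase.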